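Which bonds have to be made, and which broken, between the named atoms of `CC[S@@:7](=O)c1ccoc1.C[C:5](=[O:9])[O:2][OH:8]>>CC[S@@:7](=O)(c1ccoc1)=[O:8].C[C:5]([OH:9])=[O:2]`?

The step drawn here, read from left to right, is an oxidation of a sulfoxide to a sulfone by a peracid. The barrier is computed for the neutral sulfoxide and the neutral peracid in the gas phase, so it gives no rate, and this step alone does not show how a sulfoxide compares with its sulfide.

Two bonds form, S7-O8 and H8-O9, and two break, O8-H8 and O8-O2. Within the peracid, C5-O9 drops to a single bond and O2-C5 rises to a double bond.

What sits at the reacting atoms? In the sulfoxide, S7 carries an ethyl group, a doubly bonded oxygen and a furan ring, joined through a ring carbon that is not bonded to the ring oxygen. In the peracid, C5 carries a methyl group, doubly bonded O9 and singly bonded O2; O2 is bonded to O8, and O8 bears H8.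

What is new in the products? In the sulfone, S7 bears O8 as its second doubly bonded oxygen. In acetic acid, O9 bears the former H8 and O2 is the carbonyl oxygen on C5.

Counted from the separated molecules: electronic energies, gas phase, geometries from B3LYP-D3(BJ)/def2-SVP throughout. The barrier of this step: 21.1 kcal/mol at M06-2X/def2-TZVP; 17.8 kcal/mol at ωB97M-V/def2-TZVP; the move, -3.3 kcal/mol. That move has a median of -3.4 kcal/mol in its class (44 steps computed alike) and runs from -3.8 kcal/mol to -3.1 kcal/mol in eight of ten: this step lies inside that span. With the median of the class added, the barrier at M06-2X/def2-TZVP met the one at ωB97M-V/def2-TZVP within 0.4 kcal/mol in eight of ten or more of the counted steps; the same sum and allowance serve for a next step computed alike. Left as it stands, this step's 21.1 kcal/mol at M06-2X/def2-TZVP lies 3.3 kcal/mol from its barrier at ωB97M-V/def2-TZVP; once the median is added the distance is 0.1 kcal/mol (the sum: 17.7 kcal/mol): within the allowance. This step is not among the 44 steps counted.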